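Take the reactant end of the path, where every bond still stands as drawn and nothing has begun to move. The reaction as drawn, with labels on its reacting atoms, is `CC/[C:6](=[N:3]\C)[O:7][c:2]1ccccc1>>CC[C:6]([N:3](C)[c:2]1ccccc1)=[O:7]`.

The step drawn here, read from left to right, is a Chapman rearrangement.

What is the molecule at this end? It is the imidate `CC/[C:6](=[N:3]\C)[O:7][c:2]1ccccc1`. Its central carbon, C6, has three neighbours: the methylene carbon of an ethyl group, N3 and O7. A double bond joins C6 to N3, and a single bond joins C6 to O7. N3 has one other neighbour, the carbon of a methyl group. O7 has one other neighbour as well, C2, and C2 is the ring carbon through which the phenyl ring is attached to the oxygen.

What is the molecule at the other end? It is the amide `CC[C:6](=[O:7])[N:3](C)[c:2]1ccccc1`. C6 again carries the ethyl group, but its double bond now goes to O7, and its single bond goes to N3. O7 has C6 as its one neighbour. N3 has three carbon neighbours: the methyl carbon, C6 and C2. The phenyl ring has therefore moved from the oxygen to the nitrogen, and C2 is still its point of attachment.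

Which bonds must change to lead from one structure to the other? C2-N3 forms. C2-O7 breaks. Both of these bonds end at C2, so one ring carbon exchanges an oxygen neighbour for a nitrogen neighbour. O7 and N3 are both bonded to C6, so the atom that receives the ring lies two bonds from the atom that gives it up. Within the chain, O7-C6 rises to a double bond and C6-N3 drops to a single bond.

What does the step bear at its reacting atoms? C2 belongs to a phenyl ring with no substituent: each of the other ring carbons carries a hydrogen. N3 bears the methyl group at both ends of the step. C6 bears the ethyl group at both ends of the step.

At B3LYP-D3(BJ)/def2-SVP in the gas phase: electronic energies, counted from the minimum at the reactant end of the path; a bond's progress is the share made of its change in Wiberg bond order between the path's two ends. 40.5 kcal/mol up to the saddle point, -19.6 kcal/mol from end to end of the path. The saddle point has C2-N3 at 1.83 Å (bond order 0.51) and C2-O7 at 1.71 Å (bond order 0.57).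

At the saddle point the two forming and breaking bonds have come 46% of their way on the mean; its class, 144 steps computed alike, has a median of 46%, with eight of ten from 45% to 47%: this step lies at that median. Of these steps the half with a reaction energy of -18.8 kcal/mol or under has its saddle points at a median of 46%, the other half at 46%: within a point of each other: in this class the two halves do not part; this step is of the more downhill half. From class to class: of the 167 classes computed alike, the third whose median reaction energies are the most downhill (-107.9 kcal/mol to -35.0 kcal/mol) has its classes' saddle points at a median of 26%, the middle third 39%, the third at the uphill end (-7.8 kcal/mol to +38.4 kcal/mol) 51%; this step's class, at -18.8 kcal/mol, is of the middle third; for related steps textbooks know this direction, the more downhill the earlier the saddle point, as the Hammond postulate. Within one point of the median of this step's class: there lie eight of ten or more of its steps, and so much a next step of the class has to allow for.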